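The forecaster could see the drawn structures, the list of bonds that change, the level of theory and the medium; no energy, no length and no bond order from the calculation was at hand. The reactant `C[C@@:8]1(c2cccc(Cl)c2)[CH2:7][C:4](=O)[O:5]1` is a four-membered lactone ring. Its ring atoms are C8, C7, C4 and O5. C8 bears a methyl group and a chlorophenyl ring, C7 is a methylene carbon, and C4 is the carbonyl carbon. The products are the alkene `[CH2:7]=[C:8](C)c1cccc(Cl)c1` and carbon dioxide, `O=[C:4]=[O:5]`. To get there C7-C4 breaks and C8-O5 breaks. Nothing is added to the molecule and nothing else leaves it.

The forecaster reasoned that the groups on the reacting atoms should decide how the two bonds give way. Stretching the carbon-oxygen bond at C8 would leave positive charge on a tertiary benzylic carbon, and the forecaster thought that the methyl group and the aryl ring could stabilise it. The departing oxygen was expected to carry negative charge as part of a carboxylate-like unit. The forecaster argued that the carbon-carbon bond between the methylene and the carbonyl carbon should have no comparable help. It therefore expected the carbon-oxygen distance at the saddle point to be the more stretched of the two, and it expected the carbon-carbon distance to be stretched as well, though by a smaller amount. For the barrier, the forecaster reasoned that charge separation and the opening of the small ring should reduce the cost. The forecaster thought that weakening two ring bonds before the product double bonds develop should still keep the cost up. Because one bond would be only partly broken and the new double bonds not yet made, the forecaster judged that the transition state would be central.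

The geometry comes first. The optimised reactant has a C8-O5 distance of 1.48 Å at the reactant end of the path and a C7-C4 distance of 1.52 Å. The saddle point is characterised by a single imaginary frequency of 693i cm-1. In that structure the carbon-oxygen contact appears as a C8-O5 distance of 2.27 Å at the transition state. On this distance, the forecast of 2.10 Å for C8-O5 was 0.17 Å too short. The second ring bond is found with a C7-C4 distance of 1.70 Å. The forecast of 1.90 Å for C7-C4 was 0.20 Å too long.

Distances alone do not tell how much bonding remains, and for that a convention is needed: by bond order is meant the Wiberg bond order in the IAO basis, by charge the IAO charge, at B3LYP-D3(BJ)/def2-SVP. The calculation assigns a bond order of 0.14 for C8-O5 at the transition state and a bond order of 0.66 for C7-C4. Expressed as progress, C8-O5 stands at 84% of its change in bond order, while C7-C4 stands at 31% of its change in bond order. The two ring bonds that stay show a bond order of 1.18 for C7-C8 and a bond order of 1.49 for O5-C4. Over both ruptures, on average the two breaking bonds stand at 57% of their change in bond order. As to where the saddle point lies along the path, the blind forecast that the transition state would be central holds: this is a central transition state.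

The energy is the remaining question, and its convention is this: barriers are counted from the minimum at the reactant end of the path; unless something else is named they are given in electronic energy, in the gas phase, at ωB97M-V/def2-TZVP//B3LYP-D3(BJ)/def2-SVP. The two ends of the path are separated by a reaction energy in electronic energy between the minima at the two ends of the path at ωB97M-V/def2-TZVP//B3LYP-D3(BJ)/def2-SVP in the gas phase that comes to -10.7 kcal/mol. The choice of functional and basis set matters for the height of the saddle point: with the saddle point and the minima on both sides kept as optimised at B3LYP-D3(BJ)/def2-SVP, the barrier in electronic energy above the minimum at the reactant end of the path in the gas phase comes to 31.5 kcal/mol at B3LYP-D3(BJ)/def2-SVP, 28.0 kcal/mol at B3LYP-D3(BJ)/def2-TZVP, 34.0 kcal/mol at PBE0-D3(BJ)/def2-TZVP, 40.2 kcal/mol at ωB97X-D/def2-SVP and 38.1 kcal/mol at ωB97M-V/def2-TZVP. For the height itself, the blind forecast of 33.0 kcal/mol for the barrier in electronic energy above the minimum at the reactant end of the path at ωB97M-V/def2-TZVP//B3LYP-D3(BJ)/def2-SVP in the gas phase was 5.1 kcal/mol too low.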